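`c1cc(C2OCCO2)c[n:6]c1.[CH2:5]1[O:3][O:8]1`

Two ring carbons, each bearing one hydrogen, flank the reacting nitrogen N6 in `c1cc(C2OCCO2)c[n:6]c1.[CH2:5]1[O:3][O:8]1>>c1cc(C2OCCO2)c[n+:6]([O-:3])c1.[CH2:5]=[O:8]`, and N6 itself bears no hydrogen. On the other partner, O3 is bonded to both O8 and C5, and C5 bears two hydrogens. The step drawn here, read from left to right, is an oxidation of a pyridine at nitrogen to its N-oxide by a dioxirane.

What else does the pyridine carry? Beyond one of the two flanking carbons lies the ring carbon that bears a dioxolane, attached through the carbon between that ring's two oxygens. The dioxolane is a five-membered ring of three carbons and two oxygens.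

What is the dioxirane made of? It is a three-membered ring of one carbon and two oxygens, with hydrogens as its only substituents.

Which bonds change? N6-O3 forms. O3-O8 breaks and O3-C5 breaks, which opens the dioxirane. O8-C5 rises to a double bond.

What is new in the products? N6 now bears O3, with a formal positive charge on N6 and a formal negative charge on O3. C5 and O8 make up a separate molecule, formaldehyde.

Barriers from the separated molecules, in electronic energy, in the gas phase, on geometries optimised at B3LYP-D3(BJ)/def2-SVP. Between B3LYP-D3(BJ)/def2-SVP and ωB97M-V/def2-TZVP this step's barrier moves by +10.5 kcal/mol: from 9.6 kcal/mol to 20.1 kcal/mol. In its class the 33 steps computed alike have a median move of +11.1 kcal/mol; the middle eight tenths reach from +10.6 kcal/mol to +11.9 kcal/mol: this step lies under the lower end of that span. The barrier at ωB97M-V/def2-TZVP of a next step computed alike is estimated by its barrier at B3LYP-D3(BJ)/def2-SVP with the class's median added, give or take 0.8 kcal/mol: eight of ten or more of the steps counted came within the allowance. Left as they are, this step's two barriers are 10.5 kcal/mol apart; once the median is added the distance is 0.6 kcal/mol (the sum: 20.7 kcal/mol): within the allowance; that allowance is the span's longer side from the median: a step can lie beyond the end nearer the median and within the allowance. This step does not belong to the 33 steps counted.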